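For the reaction `CC[C@H]1CC[CH2:8][O:3]1>>CC[C@H]1CC[C-:8]=[O+:3]1.[H][H]`, treated at B3LYP/def2-SVP on geometries from B3LYP-D3(BJ)/def2-SVP in the gas phase, what is the barrier as electronic energy, counted from the minimum at the reactant end of the path? What is the length of each forming or breaking bond at the transition state?

The reactant `CC[C@H]1CC[CH2:8][O:3]1` is a saturated five-membered ring ether that bears an ethyl group on one carbon next to the oxygen. The other carbon next to O3 is C8, a methylene carbon holding H8a and H8b. In the products both hydrogens have left this one carbon as `[H][H]`, so C8-H8a breaks, C8-H8b breaks and H8a-H8b forms. The ring atoms stay linked, and the drawn product `CC[C@H]1CC[C-:8]=[O+:3]1` shows C8-O3 as a double bond with formal charges on both atoms. The three reacting atoms C8, H8a and H8b form a ring of three at the saddle point.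

Do the two hydrogens leave C8 in a single event? At this level, the path runs in one stage. How unequal are the two stretched bonds to carbon? C8-H8b at the transition state, 1.87 Å, is longer than C8-H8a, 1.26 Å. Where does the saddle point lie along the path? The calculation gives a mean progress of 43% over the three forming and breaking bonds (by Wiberg bond order) at the transition state, and this is a central transition state. Does the departing pair polarise? The charge analysis gives H8a carrying an IAO charge of 0.14 e at the transition state and H8b carrying an IAO charge of -0.12 e. What does O3 contribute? The calculation gives a Wiberg bond order (IAO basis) of 1.27 for C8-O3.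

To sum up, the barrier is 83.7 kcal/mol in electronic energy, counted from the reactant, at B3LYP/def2-SVP in the gas phase. At the saddle point H8a-H8b is 0.98 Å, C8-H8a is 1.26 Å and C8-H8b is 1.87 Å.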